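Let me begin with what the forecaster could see. It had the structures, the bonds that change, the level and the medium. It had no number from the calculation. I start from the same drawing: `c1(ccco1)-c1nc[n:1]c2c1n(cc2C(=O)c1ccc(OC)cc1)C.C[CH2:8][Br:6]>>c1c(C(=O)c2cn(C)c3c(-c4occc4)nc[n+:1]([CH2:8]C)c32)ccc(OC)c1.[Br-:6]`

I read the left side first. Two neutral molecules stand there. The substrate has a five-membered ring fused to a six-membered ring that holds two nitrogens, and N1 is one of those two. The bromoethane carries Br6 on its methylene carbon, C8. On the right, N1 bears a positive charge and an ethyl group, and bromide is the counterion. Two bonds change: N1-C8 forms and C8-Br6 breaks.

What happens here is an SN2 attack on an alkyl halide by the ring nitrogen of a pyridine-type heteroarene.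

Now the forecaster's reasoning. The forecaster reasoned that the step makes an ion pair from two neutral molecules. It expected separation of charge to cost energy at the transition state. The forecaster thought N1 a weaker nucleophile than a simple pyridine nitrogen, because the second ring nitrogen would withdraw density from it. The forecaster argued that the fused pyrrole ring would donate some density, and that the aroyl group would pull part of it back. It assumed that the methyl group on C8 would hinder back-side approach. The forecaster expected the large conjugated substrate to spread the positive charge. The forecaster concluded with one figure for the barrier after balancing these effects. It pictured a late transition state, with the carbon-bromine bond stretched and the new bond to nitrogen advanced. It guessed one length for each changing bond.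

Now the calculation, one number at a time.

Structures and energies were taken from OrbMol v2, which is a neural network potential. For the energies, barriers count from the separated molecules, as gas-phase electronic energy, except where stated.

How high is the step? The climb comes out as a 25.9 kcal/mol barrier. The blind guess of 28.0 kcal/mol for the barrier lies 2.1 kcal/mol over the calculated value. The path started from a single initial conformer.

Next I ask how far each bond has changed. GFN2-xTB yielded the Wiberg bond orders and the charges. The saddle point shows C8-Br6 with a bond order of 0.46 in the transition structure and N1-C8 with a bond order of 0.38.

I take the breaking bond now. The reactant side has C8-Br6 of length 1.96 Å at the start of the path. The saddle point has a C8-Br6 separation of 2.59 Å at the saddle. The forecast of 2.50 Å for C8-Br6 is 0.09 Å shorter than the calculated value.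

I turn to the forming bond. The product side has N1-C8 of length 1.48 Å at the product end of the path. The saddle point has N1-C8 measuring 1.97 Å in the transition state. The guess of 1.97 Å for N1-C8 is exactly the calculated value. The potential imitates ωB97M-V/def2-TZVPD.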